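Which bonds have to be made and which broken in `CC1(C)CC(=O)[N-:8]/[N+:1]1=[CH:9]\C.C[N:5]=[CH2:7]>>CC1(C)CC(=O)[N:8]2[N:1]1[C@H:9](C)[CH2:7][N:5]2C`? C9-C7 forms, and N8-N5 forms. C9-N1 drops to a single bond, and C7-N5 drops to a single bond, so neither link is lost and no atom leaves. In the dipole, N1 bears a formal positive charge and N8 a formal negative charge; the product as drawn bears no formal charge. That product holds two five-membered rings sharing one bond.

As drawn, from left to right, this step is a 1,3-dipolar cycloaddition of an azomethine imine to an imine. This way round is one of two ways in which these two partners could add; calculation alone does not settle which way such partners take in an experiment.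

The saddle point in question has the exo shape. What has to be known before anyone quotes its barrier? How high does it stand, and what exactly is that height measured in? Does one number serve, or does the answer depend on the kind of energy that is named?

A height needs a convention before it needs a value: the level is ωB97M-V/def2-TZVP//B3LYP-D3(BJ)/def2-SVP in the gas phase, the energies are given in electronic energy and a barrier is counted from the separated molecules, unless something else is named. On that footing the calculation arrives at a barrier that comes to 20.3 kcal/mol above the separated molecules, in electronic energy at ωB97M-V/def2-TZVP//B3LYP-D3(BJ)/def2-SVP in the gas phase.

That bare figure ignores vibration altogether. What happens once zero-point motion is counted? The answer is a barrier that comes to 22.5 kcal/mol above the separated molecules, in electronic energy with zero-point energy at ωB97M-V/def2-TZVP//B3LYP-D3(BJ)/def2-SVP in the gas phase. Enthalpy is the next kind to ask about, and there the saddle point carries a barrier that comes to 21.4 kcal/mol above the separated molecules, in enthalpy at ωB97M-V/def2-TZVP//B3LYP-D3(BJ)/def2-SVP in the gas phase.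

And free energy, the kind that a question about rates has to ask for? The calculation places it at a barrier that comes to 36.3 kcal/mol above the separated molecules, in free energy (harmonic, 1 atm) at ωB97M-V/def2-TZVP//B3LYP-D3(BJ)/def2-SVP in the gas phase. Does the handling of the low modes change the answer? Treated after Grimme, they give a barrier that comes to 36.2 kcal/mol above the separated molecules, in free energy (low modes after Grimme, 1 atm) at ωB97M-V/def2-TZVP//B3LYP-D3(BJ)/def2-SVP in the gas phase.

One choice remains open. The standard state of a free energy for dissolved molecules is the fixed concentration at which every species is counted, in place of a fixed pressure. With that reference, the saddle point stands at a barrier that comes to 34.4 kcal/mol above the separated molecules, in free energy (harmonic, 1 M) at ωB97M-V/def2-TZVP//B3LYP-D3(BJ)/def2-SVP in the gas phase. The Grimme treatment of the low modes brings a barrier that comes to 34.3 kcal/mol above the separated molecules, in free energy (low modes after Grimme, 1 M) at ωB97M-V/def2-TZVP//B3LYP-D3(BJ)/def2-SVP in the gas phase.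

Where does the step lead?

The step has a -5.6 kcal/mol reaction energy between the minima at the two ends of the path, in electronic energy at ωB97M-V/def2-TZVP//B3LYP-D3(BJ)/def2-SVP in the gas phase. The geometry level shows a -2.0 kcal/mol reaction energy between the minima at the two ends of the path, in electronic energy at B3LYP-D3(BJ)/def2-SVP in the gas phase.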